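Three drawn bonds are on our board in `COc1ccccc1[C:5](C)(C)[C:2](=[O:3])[N-:7][Br:8]>>COc1ccccc1[C:5](C)(C)[N:7]=[C:2]=[O:3].[Br-:8]`: C5-N7 forms, C5-C2 breaks and N7-Br8 breaks. As drawn, from left to right, this step is a Hofmann rearrangement of an N-haloamide anion to an isocyanate and a halide ion. We read the left side slowly. N7 carries the formal negative charge and is joined to two atoms, Br8 and C2. C2 is the carbonyl carbon, double-bonded to O3 and singly bonded to C5. C5 has four carbon neighbours: C2, two methyl groups and a benzene ring, and that ring has a methoxy group on the position next to the one joined to C5. Now the right side. C5 is joined to N7, its two methyl groups and the ring are where they were, and N7 is double-bonded to C2, which is double-bonded to O3. Br8 stands alone as an anion. We write the formal charges on the board too: the left side is one anion, the right side one neutral molecule and one anion. So C5 changes partner, from C2 to N7, and C2-N7 gains double-bond character.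

Several questions are open, and we take them along the path from the reactant end. Before we walk it, we fix our terms: the setting, unless another is named: electronic energy, B3LYP-D3(BJ)/ma-def2-SVP (with p functions on hydrogen), a conductor-like polarizable continuum model of water, with a barrier measured from the minimum at the reactant end of the path; the geometries were optimised in that medium too. Charges are IAO charges and bond orders are Wiberg bond orders in the IAO basis. We look at the atoms around N7, and at the bonds C5-N7, C5-C2 and N7-Br8. 26% into the stretch of the path in which the bonds change, the electronic energy at B3LYP-D3(BJ)/ma-def2-SVP (with p functions on hydrogen) in a conductor-like polarizable continuum model of water stands at 12.4 kcal/mol above the minimum at the reactant end of the path; C5-N7 is 2.32 Å long (bond order 0.12), C5-C2 is 1.77 Å long (0.62), N7-Br8 is 2.41 Å long (0.53).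

Where does the transition state lie? The transition state comes at 33% of the stretch of the path in which the bonds change. How high is the barrier? The calculation gives a barrier of 13.3 kcal/mol above the minimum at the reactant end of the path, in electronic energy at B3LYP-D3(BJ)/ma-def2-SVP (with p functions on hydrogen) in a conductor-like polarizable continuum model of water. Beside it stands a barrier of 20.0 kcal/mol above the minimum at the reactant end of the path, in electronic energy at ωB97M-V/def2-TZVP//B3LYP-D3(BJ)/ma-def2-SVP (with p functions on hydrogen) in a conductor-like polarizable continuum model of water.

How far have the three bonds come at that saddle point? At the transition state the three forming and breaking bonds stand, on average, at 41% of their change in bond order; under 40% counts as early and over 60% as late, so it is central; the per cent of the stretch measures something else, the place on the way. Do C5-C2, N7-Br8 and C5-N7 change together or one after the other? Along the path N7-Br8 changes before C5-N7, and along the path C5-C2 changes before C5-N7. The path runs in one stage.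

We turn again to C5-N7, with C5-C2 and N7-Br8 beside it. 98% into the stretch of the path in which the bonds change, the electronic energy at B3LYP-D3(BJ)/ma-def2-SVP (with p functions on hydrogen) in a conductor-like polarizable continuum model of water stands at 29.5 kcal/mol below the minimum at the reactant end of the path; C5-N7 is 1.54 Å long (bond order 0.83), C5-C2 is 2.22 Å long (0.05), N7-Br8 is 3.25 Å long (0.01). The point at 98% of that stretch is not the path's end: its energy stands 16.8 kcal/mol above the minimum at the product end of the path. In the calculation the step has a reaction energy that comes to -46.3 kcal/mol between the minima at the two ends of the path, in electronic energy at B3LYP-D3(BJ)/ma-def2-SVP (with p functions on hydrogen) in a conductor-like polarizable continuum model of water.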